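In `C[S:5]CC1CC1` the sulfur atom S5 carries a methyl group and a cyclopropylmethyl group, while in `C=CC[CH2:7][Cl:9]` the carbon C7 carries the chlorine atom Cl9 and a methylene group that leads on to a vinyl group. The reaction as drawn is `C[S:5]CC1CC1.C=CC[CH2:7][Cl:9]>>C=CC[CH2:7][S@@+:5](C)CC1CC1.[Cl-:9]`. As drawn, from left to right, this step is a bimolecular alkylation of a sulfide by an alkyl halide to a sulfonium salt. On the right, S5 bears three carbon groups and a formal positive charge, and Cl9 stands alone with a formal negative charge. Two neutral molecules therefore become two ions. The new bond S5-C7 forms and C7-Cl9 breaks.

From the structures alone, the forecaster judged C7 to be a plain primary alkyl chloride carbon. The forecaster thought the double bond too far from C7 to matter. The forecaster expected only weak donation from the cyclopropylmethyl group. Sulfur was thought to be a moderately good nucleophile and chloride a decent leaving group. The forecaster expected a barrier above that of an amine nucleophile, because the new sulfur-carbon bond should be weaker and the charge at the transition state should be more diffuse. The forecaster also expected the step to be uphill, since the new bond should not repay the broken carbon-chlorine bond and the cost of separating charge. The forecaster reasoned that dielectric stabilization should still leave a net cost.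

One saddle point carries several correct barriers, and they are taken here in turn, beginning with the bare electronic energy. The level is ωB97M-V/def2-TZVP//B3LYP-D3(BJ)/ma-def2-SVP (with p functions on hydrogen) in a conductor-like polarizable continuum model of acetonitrile and the energies are given in electronic energy, unless something else is named; a barrier is counted from the separated molecules; the geometries were optimised in that medium too. The calculation finds a 21.6 kcal/mol barrier in electronic energy above the separated molecules at ωB97M-V/def2-TZVP//B3LYP-D3(BJ)/ma-def2-SVP (with p functions on hydrogen) in a conductor-like polarizable continuum model of acetonitrile. On that climb, the blind forecast of 27.0 kcal/mol for the barrier in electronic energy above the separated molecules at ωB97M-V/def2-TZVP//B3LYP-D3(BJ)/ma-def2-SVP (with p functions on hydrogen) in a conductor-like polarizable continuum model of acetonitrile was 5.4 kcal/mol too high.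

The next kinds of energy build on the same saddle point and the same separated molecules. With zero-point energy the step has a 21.3 kcal/mol barrier in electronic energy with zero-point energy above the separated molecules at ωB97M-V/def2-TZVP//B3LYP-D3(BJ)/ma-def2-SVP (with p functions on hydrogen) in a conductor-like polarizable continuum model of acetonitrile. Enthalpy yields a 21.8 kcal/mol barrier in enthalpy above the separated molecules at ωB97M-V/def2-TZVP//B3LYP-D3(BJ)/ma-def2-SVP (with p functions on hydrogen) in a conductor-like polarizable continuum model of acetonitrile. Free energy brings a 30.7 kcal/mol barrier in free energy (harmonic, 1 atm) above the separated molecules at ωB97M-V/def2-TZVP//B3LYP-D3(BJ)/ma-def2-SVP (with p functions on hydrogen) in a conductor-like polarizable continuum model of acetonitrile. The treatment of low modes after Grimme gives each vibration an entropy between that of a harmonic oscillator and that of a free rotor, closer to the rotor the softer the vibration, while zero-point energy and enthalpy stay harmonic. That treatment gives a 33.1 kcal/mol barrier in free energy (low modes after Grimme, 1 atm) above the separated molecules at ωB97M-V/def2-TZVP//B3LYP-D3(BJ)/ma-def2-SVP (with p functions on hydrogen) in a conductor-like polarizable continuum model of acetonitrile. The change of standard state leads to a 28.8 kcal/mol barrier in free energy (harmonic, 1 M) above the separated molecules at ωB97M-V/def2-TZVP//B3LYP-D3(BJ)/ma-def2-SVP (with p functions on hydrogen) in a conductor-like polarizable continuum model of acetonitrile. Applied to the low-mode treatment, the same change leads to a 31.2 kcal/mol barrier in free energy (low modes after Grimme, 1 M) above the separated molecules at ωB97M-V/def2-TZVP//B3LYP-D3(BJ)/ma-def2-SVP (with p functions on hydrogen) in a conductor-like polarizable continuum model of acetonitrile.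

The next question is the level of theory. Keeping the structures of the saddle point and of the minima on both sides as B3LYP-D3(BJ)/ma-def2-SVP (with p functions on hydrogen) gave them, the barrier in electronic energy above the separated molecules in a conductor-like polarizable continuum model of acetonitrile is 13.0 kcal/mol at B3LYP-D3(BJ)/ma-def2-SVP (with p functions on hydrogen), 15.2 kcal/mol at B3LYP-D3(BJ)/def2-TZVP, 22.8 kcal/mol at M06-2X/def2-TZVP and 21.6 kcal/mol at ωB97M-V/def2-TZVP.

What remains is where the step leads. The step has a reaction energy in electronic energy between the minima at the two ends of the path at ωB97M-V/def2-TZVP//B3LYP-D3(BJ)/ma-def2-SVP (with p functions on hydrogen) in a conductor-like polarizable continuum model of acetonitrile that comes to -6.2 kcal/mol. The same path has a reaction energy in electronic energy between the minima at the two ends of the path at B3LYP-D3(BJ)/ma-def2-SVP (with p functions on hydrogen) in a conductor-like polarizable continuum model of acetonitrile that comes to -10.4 kcal/mol. The step also shows a reaction energy in electronic energy between the separate, relaxed molecules of the two sides at ωB97M-V/def2-TZVP//B3LYP-D3(BJ)/ma-def2-SVP (with p functions on hydrogen) in a conductor-like polarizable continuum model of acetonitrile that comes to -1.6 kcal/mol. The blind forecast of 8.0 kcal/mol for the reaction energy in electronic energy between the separate, relaxed molecules of the two sides at ωB97M-V/def2-TZVP//B3LYP-D3(BJ)/ma-def2-SVP (with p functions on hydrogen) in a conductor-like polarizable continuum model of acetonitrile was 9.6 kcal/mol too high.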